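Five atoms make up the ring in which the bonds change, three from one molecule and two from the other: `C[C:7](C)=[N+:3]=[N-:2].c1coc(C[C:5]#[CH:1])n1>>C[C:7]1(C)[N:3]=[N:2][CH:1]=[C:5]1Cc1ncco1`. The three are the carbon and the two nitrogens of a diazo compound: C7 carries two methyl groups and a double bond to N3, N3 bears a formal positive charge, and the terminal N2 bears a formal negative charge. The two are the carbons of the triple bond of a terminal alkyne: C1 bears a hydrogen, and C5 bears a methylene group, whose other bond goes to an oxazole ring, at the carbon between the ring oxygen and the ring nitrogen. Two bonds form between the molecules: C7-C5 joins the carbon end of the diazo unit to the substituted alkyne carbon, and N2-C1 joins the terminal nitrogen to the alkyne carbon that bears the hydrogen. C7-N3 drops to a single bond, and C5-C1 drops to a double bond. The new ring is five-membered, C7 in it has four single bonds, and N3 and N2 carry no formal charge. This reaction's class has a card (the numbers of one class's reactions, counted together), which rests on 44 reactions of our own computing; each is, as drawn, a 1,3-dipolar cycloaddition of a diazo compound to an alkyne; without exception they pair a diazo compound with a terminal alkyne; where a reaction has more than one path, the card counts the one that bonds the substituted carbon of the alkyne to the carbon end of the dipole. Measured from the separated molecules, every barrier here is an electronic energy at ωB97M-V/def2-TZVP//B3LYP-D3(BJ)/def2-SVP in the gas phase. The card's median barrier is 15.3 kcal/mol, and eight of ten of its barriers lie between 12.3 kcal/mol and 18.8 kcal/mol. As an estimate for a member left out, the median of the others has a mean absolute error of 2.6 kcal/mol; for 55% of the members it lies within two kcal/mol. The estimate for this reaction is 15.6 kcal/mol: the median of the members beside it. This reaction's calculated barrier is 11.3 kcal/mol. Among the card's barriers this one lies under the lower end of the span that holds eight of ten. The estimate came out 4.3 kcal/mol too high, a miss larger than the card's mean error of 2.6 kcal/mol. At the saddle point, C7-C5 spans 2.24 Å to 2.34 Å over the card's middle eight tenths, is estimated at 2.27 Å and calculated at 2.34 Å; N2-C1 spans 2.12 Å to 2.33 Å over the card's middle eight tenths, is estimated at 2.30 Å and calculated at 2.27 Å.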